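Look at this anion: `FC(F)(F)c1cccc([C:4]2([C:8](=[O:9])[N-:3][Cl:1])CC2)c1`. It holds a three-membered carbon ring and a benzene ring with a trifluoromethyl group. The two rings meet at C4, which also carries the carbonyl carbon C8. O9 sits on C8, and so does N3, which bears the formal negative charge and Cl1. Now the whole change as drawn: `FC(F)(F)c1cccc([C:4]2([C:8](=[O:9])[N-:3][Cl:1])CC2)c1>>FC(F)(F)c1cccc([C:4]2([N:3]=[C:8]=[O:9])CC2)c1.[Cl-:1]`. As drawn, from left to right, this step is a Hofmann rearrangement of an N-haloamide anion to an isocyanate and a halide ion.

What has to happen? C4-N3 forms, while C4-C8 and N3-Cl1 break. In the same step, C8-N3 rises to a double bond, and Cl1 leaves as the chloride ion. So you have to ask: does Cl1 go ahead of the shift of C4, or does C4 move while Cl1 is still attached? Is there an intermediate on the way? The path runs in one stage.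

Go to the saddle point, and you find lengths of 2.04 Å for C4-N3 and 1.67 Å for C4-C8 and 2.42 Å for N3-Cl1 at the transition state. Set against that, you began with an N3-Cl1 distance of 1.82 Å at the reactant end of the path and a C4-C8 distance of 1.54 Å, and you finish with a C4-N3 distance of 1.43 Å at the product end of the path.

How far has each bond come? Charges are IAO charges and bond orders are Wiberg bond orders in the IAO basis, at B3LYP-D3(BJ)/ma-def2-SVP (with p functions on hydrogen). N3-Cl1 has made 65% of its change in bond order at the transition state, C4-C8 has made 33% of its change in bond order, and C4-N3 has made 26% of its change in bond order. What remains of the two breaking bonds? The bond order of N3-Cl1 at the transition state, 0.32, is smaller than that of C4-C8, 0.61. And the new double bond? Here C8-N3 has a C8-N3 bond order of 1.69 at the transition state. As for the sequence, along the path C4-C8 lags behind N3-Cl1, and along the path C4-N3 lags behind N3-Cl1. Where on the path does this point lie? The saddle point is central.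

Where does the negative charge go? On Cl1 you see a charge of -0.14 e on Cl1 at the reactant end of the path and then a charge of -0.72 e on Cl1 at the transition state. On N3 you see a charge of -0.53 e on N3 at the reactant end of the path and then a charge of -0.33 e on N3 at the transition state.

How high is the climb, then? Unless something else is named, an energy here is an electronic energy at ωB97M-V/def2-TZVP on geometries from B3LYP-D3(BJ)/ma-def2-SVP (with p functions on hydrogen) in a conductor-like polarizable continuum model of water and a barrier is counted from the minimum at the reactant end of the path; the geometries were optimised in that medium too. The calculation gives a barrier of 20.9 kcal/mol above the minimum at the reactant end of the path, in electronic energy at ωB97M-V/def2-TZVP//B3LYP-D3(BJ)/ma-def2-SVP (with p functions on hydrogen) in a conductor-like polarizable continuum model of water. And where does the step end? The path closes with a -36.6 kcal/mol reaction energy between the minima at the two ends of the path, in electronic energy at ωB97M-V/def2-TZVP//B3LYP-D3(BJ)/ma-def2-SVP (with p functions on hydrogen) in a conductor-like polarizable continuum model of water.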